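`C[C@H]1CN(C)[C@@H](C)c2cc([CH:8]=[O:4])[nH:1]c21.[RuH:5]1<-2<-3<-4<-5<-6(<-[NH2:7]CC[N]1S(=O)(=[O:3])c1ccc(C)cc1)<-[cH]1[c]6([cH]2[cH]5[c]4([cH]13)C(C)C)C`

We start with the organic partner, a pyrrole fused to a saturated ring that carries a methylated nitrogen, with the aldehyde C8-O4 bound to the pyrrole carbon beside the ring nitrogen that holds H1. Here is the step on our board: `C[C@H]1CN(C)[C@@H](C)c2cc([CH:8]=[O:4])[nH:1]c21.[RuH:5]1<-2<-3<-4<-5<-6(<-[NH2:7]CC[N]1S(=O)(=[O:3])c1ccc(C)cc1)<-[cH]1[c]6([cH]2[cH]5[c]4([cH]13)C(C)C)C>>C[C@H]1CN(C)[C@@H](C)c2cc([CH2:8][OH:4])[nH:1]c21.[Ru:5]<-1<-2<-3<-4<-56(<-[cH]7[cH]1[c]2(C(C)C)[cH]5[cH]3[c]74C)[N](S(=[O:3])(=O)c1ccc(C)cc1)CC[NH:7]6`. The step is the reduction of a carbonyl group by a ruthenium hydride and the amine bound beside it. In the starting complex Ru5 bears cymene and a tosylated ethylenediamine. On Ru5 we also find the hydride H5, the amine nitrogen N7 holds H7, and O3 belongs to the sulfonyl group. Both energies and geometries come from a neural network potential, OrbMol v2. The two molecules form one complex at the start and at the end. As the drawing has it, C8-H5 and O4-H7 form while Ru5-H5 and N7-H7 break.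

The forecaster had the drawing, the kind of step, the method and a note on the starting form, and no number. The forecaster read the start as a hydrogen-bonded pair, with O4 already leaning on the N7-H7 bond and H5 near C8, and judged that the partners paid no cost for coming together, which kept the barrier modest. It reasoned that the ring ligand and the sulfonamide nitrogen fed the metal, making the hydride a strong donor, and that the cyclic arrangement let both hydrogens move in one concerted, asynchronous event. It took the pyrrole ring on C8 as the main opposing factor: it reasoned that the ring nitrogen pushed electron density into the carbonyl, made C8 a poor acceptor and stood to lose conjugation on reduction, and it expected a barrier above that of a simple aldehyde. It expected the hydride to lead with H7 lagging behind, and it placed the saddle point fairly late along the hydride motion, the carbonyl being electron-rich. For the end it reasoned that pi donation from N7 and the sulfonamide nitrogen stabilised the unsaturated metal, and that the new alcohol hydrogen H7 bonded back to N7. It judged the exchange of a metal hydride and an aminic proton for a carbon-hydrogen and oxygen-hydrogen pair nearly balanced, and it reasoned that the lost pyrrole conjugation tipped the step slightly uphill.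

We return to the board. OrbMol v2 was fitted to ωB97M-V/def2-TZVPD; a small network trained at this level on similar steps corrected the electronic energies. Let us write down the energies. Gas-phase electronic energy is meant, measured from the starting form. The step takes a climb of 16.7 kcal/mol to the saddle point. The barrier starts from a single arrangement and conformer of the partners, and a lower one is not ruled out. The guess of 10.0 kcal/mol for the barrier lay 6.7 kcal/mol too low. The second minimum sits 5.9 kcal/mol above the first, which leaves 10.8 kcal/mol for the reverse step. The forecast of 2.0 kcal/mol for the end minus the start ended up 3.9 kcal/mol too low. Zero-point energy is left out of the electronic energies, and a hydrogen moves in this step.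

Now we follow the moving hydrogens. The hydride still bridges metal and carbon at the saddle point, nearer to carbon, while the proton is on the move. C8-H5 is 1.22 Å at the saddle point, and at the transition state Ru5-H5 reads 1.85 Å. The forecast of 1.55 Å for C8-H5 at the saddle point proved 0.33 Å too long, and the forecast of 1.74 Å for Ru5-H5 at the transition state lay 0.11 Å too short. O4-H7 is 1.28 Å at the saddle, and at the saddle point N7-H7 reads 1.21 Å. O4-C8 measures 1.32 Å at the saddle point, and Ru5-N7 is 2.09 Å in the transition structure. The angle Ru5-H5-C8 is 149° at the saddle, and the angle N7-H7-O4 is 165° in the transition state. The aromatic ring on C8 points away from the ring ligand of Ru5, and the opposite arrangement was not computed. What does H1 do on the way? The contact H1···O3 passes from 2.2 Å at the start to 2.0 Å at the saddle and to 2.2 Å at the end. A stop on the way, at an ion pair in which only the hydride has moved, is not ruled out by this method, and it would mean a second saddle point. No bond lengths are given for the start and the end, as too few were checked.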